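Put yourself where the forecaster stood. It could see the structures, the bonds that change, the level of theory and the medium. It could see no number of the calculation: no energy, no length, no bond order. You start from the same place, with the reaction as drawn: `[BH3-:7][NH3+:5].C[C@@H](c1cccc(C#N)c1)[CH:1]=[O:4]>>[BH2:7][NH2:5].C[C@@H](c1cccc(C#N)c1)[CH2:1][OH:4]`. As drawn, from left to right, this step is a transfer of two hydrogens from an amine borane to a carbonyl group. Partner A is `[BH3-:7][NH3+:5]`, which bears N5, B7, H7 and H5, and partner B is `C[C@H]([CH:1]=[O:4])c1cccc(C#N)c1`, which bears C1 and O4.

What can you read off the drawing without any computer? H7 sits on B7 and H5 sits on N5, while C1 and O4 share a double bond. H7-C1 and H5-O4 are the bonds that form, B7-H7 and H5-N5 are the bonds that break, and C1-O4 drops to a single bond. The carbon next to C1 carries a methyl group and an aryl ring, and that ring has a cyano group in the meta position.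

How would you get from there to a barrier? The forecaster reasoned that the cyano group would pull electron density from the ring and from the carbonyl. It thought this should make C1 a somewhat better hydride acceptor than in a plain aliphatic aldehyde. The forecaster argued that an aldehyde should be easier to reduce this way than a ketone. The forecaster inferred a figure for the barrier from these points.

And the shape of the transition state? The forecaster reasoned that H7 would be hydridic and that C1 would be electrophilic. It thought the transfer of H7 should lead. The forecaster assumed that O4 would turn strongly basic only as negative charge built up on it, so that H5 would follow. The forecaster concluded that H5-N5 would stretch slightly and that H5-O4 would still be long. The forecaster judged the transition state to be early because the transfer of H5 would have hardly begun.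

Now for the calculation: barriers are counted from the complex of the two partners; unless something else is named they are given in electronic energy, in the gas phase, at ωB97X-D/def2-TZVP//B3LYP-D3(BJ)/def2-SVP. How high is the climb? The step faces a 10.3 kcal/mol barrier in electronic energy above the complex of the two partners at ωB97X-D/def2-TZVP//B3LYP-D3(BJ)/def2-SVP in the gas phase. The blind forecast of 19.0 kcal/mol for the barrier in electronic energy above the complex of the two partners at ωB97X-D/def2-TZVP//B3LYP-D3(BJ)/def2-SVP in the gas phase lies 8.7 kcal/mol over the calculated value. Across the whole step the calculation has a reaction energy of -21.2 kcal/mol in electronic energy between the minima at the two ends of the path at ωB97X-D/def2-TZVP//B3LYP-D3(BJ)/def2-SVP in the gas phase.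

What does the climb pay for? The electronic distortion energy of partner B at B3LYP-D3(BJ)/def2-SVP in the gas phase, 16.1 kcal/mol, is smaller than that of partner A, 19.4 kcal/mol. Against this stands an electronic interaction energy of -40.6 kcal/mol between the two distorted partners at the transition state at B3LYP-D3(BJ)/def2-SVP in the gas phase. Now look at the frontier orbitals of the two partners. The gap from the HOMO of partner A to the LUMO of partner B at B3LYP-D3(BJ)/def2-SVP, 5.8 eV, is smaller than the gap from the HOMO of partner B to the LUMO of partner A at B3LYP-D3(BJ)/def2-SVP, 7.4 eV.

Next comes the saddle point itself, which has a single imaginary frequency of 701i cm-1. What moves in that mode? Of the stretching of the four forming and breaking bonds in the imaginary mode, H7-C1 makes up 38%, and of the stretching of the four forming and breaking bonds in the imaginary mode, H5-O4 makes up 30%.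

Take H5 now, the hydrogen that starts on N5. The optimised structures have H5-N5 measuring 1.03 Å at the reactant end of the path and H5-N5 measuring 1.14 Å at the transition state. The forecast of 1.09 Å for H5-N5 is 0.05 Å shorter than the calculated value and counts as a hit. Where does the same hydrogen stand relative to O4? The computed path has H5-O4 measuring 0.97 Å at the product end of the path and H5-O4 measuring 1.39 Å at the transition state. The forecast of 1.60 Å for H5-O4 is 0.21 Å longer than the calculated value.

Then turn to H7, the hydrogen that starts on B7. On the boron side you find B7-H7 measuring 1.23 Å at the reactant end of the path and B7-H7 measuring 1.38 Å at the transition state. On the carbon side you find H7-C1 measuring 1.11 Å at the product end of the path and H7-C1 measuring 1.38 Å at the transition state.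

How do the bonds move along the path? The bond orders are of Wiberg's kind, in the IAO basis and the charges are IAO charges, at B3LYP-D3(BJ)/def2-SVP. Along the path the bonds change in one stage, and along the path H5-O4 and H5-N5 change together. How far has each bond come at the saddle point? For H7, H7-C1 stands at 45% of its change in bond order at the transition state, and B7-H7 stands at 47% of its change in bond order. For H5, H5-O4 stands at 30% of its change in bond order, and H5-N5 stands at 29% of its change in bond order. Over all four, the four forming and breaking bonds have made 38% of their change in bond order on average. The blind forecast that the transition state would be early holds: the saddle point is early.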